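What sits on the reacting atoms in `C[C:9]1=[N+:1]([O-:7])CCC1.C[C:6]#[C:5]c1ccco1>>C[C@@:9]12CCC[N:1]1[O:7][C:6](C)=[C:5]2c1ccco1`? C9 bears a methyl group and is double-bonded to N1, which carries O7 with its negative charge, and C9 and N1 both lie in one ring. In the alkyne, C5 of the triple bond bears a furan ring and C6 bears a methyl group. As drawn, from left to right, this step is a 1,3-dipolar cycloaddition of a nitrone to an alkyne. What has to happen? C9-C5 forms, O7-C6 forms, C9-N1 drops to a single bond, C5-C6 drops to a double bond, and the product is `CC1=C(c2ccco2)[C@]2(C)CCCN2O1`. At the transition state the reacting atoms form a ring of five atoms.

What could be said of the energy before any calculation? The forecaster reasoned that the methyl group on C9 would come close to the furan ring on approach, which would raise the barrier. It thought that an alkyne would react less readily than an alkene. The forecaster argued that the ring would hold the nitrone in a reactive geometry and that the furan ring would polarize the triple bond. It reasoned that two new sigma bonds would replace two pi bonds and that the new alkene would stay conjugated with the furan ring, so the step should be exothermic.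

A barrier means nothing until its terms are fixed. Unless something else is named, an energy here is an electronic energy at ωB97M-V/def2-TZVP on geometries from B3LYP-D3(BJ)/def2-SVP in the gas phase and a barrier is counted from the separated molecules. On those terms the calculation arrives at an 11.6 kcal/mol barrier at ωB97M-V/def2-TZVP//B3LYP-D3(BJ)/def2-SVP in the gas phase, in electronic energy, above the separated molecules. The blind forecast of 16.0 kcal/mol for the barrier in electronic energy above the separated molecules at ωB97M-V/def2-TZVP//B3LYP-D3(BJ)/def2-SVP in the gas phase turned out 4.4 kcal/mol too high.

Is that the number to trust, once the nuclei are allowed to move? With zero-point motion included, the calculation has a 12.8 kcal/mol barrier at ωB97M-V/def2-TZVP//B3LYP-D3(BJ)/def2-SVP in the gas phase, in electronic energy with zero-point energy, above the separated molecules. Enthalpy stands at a 12.2 kcal/mol barrier at ωB97M-V/def2-TZVP//B3LYP-D3(BJ)/def2-SVP in the gas phase, in enthalpy, above the separated molecules. The harmonic free energy comes to a 26.6 kcal/mol barrier at ωB97M-V/def2-TZVP//B3LYP-D3(BJ)/def2-SVP in the gas phase, in free energy (harmonic, 1 atm), above the separated molecules. Its counterpart in the other standard state is a 24.7 kcal/mol barrier at ωB97M-V/def2-TZVP//B3LYP-D3(BJ)/def2-SVP in the gas phase, in free energy (harmonic, 1 M), above the separated molecules.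

And the soft vibrations? The treatment of low modes after Grimme gives each vibration an entropy between that of a harmonic oscillator and that of a free rotor, closer to the rotor the softer the vibration, while zero-point energy and enthalpy stay harmonic. With that treatment the free energy stands at a 27.1 kcal/mol barrier at ωB97M-V/def2-TZVP//B3LYP-D3(BJ)/def2-SVP in the gas phase, in free energy (low modes after Grimme, 1 atm), above the separated molecules. Passing to the other standard state yields a 25.2 kcal/mol barrier at ωB97M-V/def2-TZVP//B3LYP-D3(BJ)/def2-SVP in the gas phase, in free energy (low modes after Grimme, 1 M), above the separated molecules.

One assumption remains open: where does the count begin? The two partners also form a complex, and that complex offers a second zero. Counting from it, the calculation has a 21.0 kcal/mol barrier at ωB97M-V/def2-TZVP//B3LYP-D3(BJ)/def2-SVP in the gas phase, in electronic energy, above the complex of the two partners. How far apart, then, do the two zeros lie? Counted from the complex of the two partners the barrier in electronic energy at B3LYP-D3(BJ)/def2-SVP in the gas phase is 11.9 kcal/mol higher than counted from the separated molecules. Keep basis-set superposition in mind: with a double-zeta basis, partners that sit close use each other's basis functions, so the complex and the saddle point both come out a few kcal/mol too low relative to the separated molecules.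

Where does the step lead? The calculation ends at a -50.4 kcal/mol reaction energy at ωB97M-V/def2-TZVP//B3LYP-D3(BJ)/def2-SVP in the gas phase, in electronic energy, between the separate, relaxed molecules of the two sides. As for the balance of the whole step, the blind forecast of -38.0 kcal/mol for the reaction energy in electronic energy between the separate, relaxed molecules of the two sides at ωB97M-V/def2-TZVP//B3LYP-D3(BJ)/def2-SVP in the gas phase turned out 12.4 kcal/mol too high. The path itself shows a -40.1 kcal/mol reaction energy at ωB97M-V/def2-TZVP//B3LYP-D3(BJ)/def2-SVP in the gas phase, in electronic energy, between the minima at the two ends of the path. Beside it stands a -35.7 kcal/mol reaction energy at B3LYP-D3(BJ)/def2-SVP in the gas phase, in electronic energy, between the minima at the two ends of the path.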